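The structures of `c1(CNC(=O)[C@H](c2c[n:4]ccn2)NC(=O)C)ccccc1.C[CH2:8][Br:1]>>c1ccc(cc1)CNC(=O)[C@H](c1c[n+:4]([CH2:8]C)ccn1)NC(=O)C.[Br-:1]` show what surrounds the reacting atoms. N4 is bonded to two ring carbons, each bearing one hydrogen. One of these carbons is bonded to the ring carbon that carries the side chain, a single carbon bearing an acetylated amino group and a benzylamide group. The ring of the substrate has six members, two of them nitrogen. In the bromoethane, C8 is a methylene carbon bonded to a methyl group and to Br1. In the product, N4 bears the ethyl group and a formal positive charge, and Br1 is a bromide anion. N4-C8 forms and C8-Br1 breaks. In kind, the step is an SN2 attack on an alkyl halide by a pyridine-type nitrogen. How high is the barrier of this step, which kind of energy is being quoted, and from which zero is it counted? For the energies below, the measure is gas-phase electronic energy, from the separated molecules, unless noted. The neural network potential OrbMol v2 gave both geometries and energies. In this setting this step has a 28.1 kcal/mol barrier, in electronic energy, above the separated molecules. The next kind of energy available for the same saddle point is free energy, with low modes treated after Grimme. In that treatment, the entropy of each vibration lies between that of a harmonic oscillator and that of a free rotor, the softer the vibration the closer to the rotor, while zero-point energy and enthalpy stay harmonic. The saddle point then stands at a 41.9 kcal/mol barrier, in free energy (low modes after Grimme, 298 K, 1 atm), above the isolated molecules. In free energy, the barrier counted from the separate molecules stands 13.8 kcal/mol higher than in electronic energy. What changes when the zero is moved? Two partners offer a second zero beside the isolated molecules: the pair bound to each other. Counted in this way, the saddle point has a 32.9 kcal/mol barrier, in electronic energy, above the complex of the two partners. From the two partners' complex the electronic barrier is 4.8 kcal/mol higher than from the separated molecules. The same zero in free energy gives a 34.2 kcal/mol barrier, in free energy, above the complex of the two partners. The barrier belongs to a single starting conformer. The potential was trained to match ωB97M-V in def2-TZVPD.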